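`CO[C:2](=O)[C@:1]1(C)[CH:5]=[CH:6][C:7](C(F)F)=[CH:8]1`

Two bonds have to change as drawn: C2-C5 must form and C2-C1 must break, in `CO[C:2](=O)[C@:1]1(C)[CH:5]=[CH:6][C:7](C(F)F)=[CH:8]1>>CO[C:2](=O)[C@H:5]1[C:1](C)=[CH:8][C:7](C(F)F)=[CH:6]1`. Take nothing on trust that the drawing cannot show. The reactant `CO[C:2](=O)[C@:1]1(C)[CH:5]=[CH:6][C:7](C(F)F)=[CH:8]1` has a five-membered ring of C1, C5, C6, C7 and C8. C1 carries a methyl group and the ester group, whose carbonyl carbon is C2; C7 carries the difluoromethyl group; C5, C6 and C8 each carry one hydrogen. The product `CO[C:2](=O)[C@H:5]1[C:1](C)=[CH:8][C:7](C(F)F)=[CH:6]1` has the same ring, with the ester group now on C5, which keeps its hydrogen, while C1 keeps the methyl group. The drawing marks C1 as the stereocentre of the reactant and C5 as that of the product. The rest of the ring must answer for this change: C1-C8 and C6-C7 each rise to a double bond, and C5-C6 and C7-C8 each drop to a single bond. C2 keeps both its oxygen atoms, and the methoxy group stays untouched.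

As drawn, from left to right, this step is a [1,5]-sigmatropic shift of an acyl group around a cyclopentadiene ring. A name gives no numbers, and nothing in the drawing tells what this change costs. For all that comes now, energies are given in electronic energy at B3LYP-D3(BJ)/def2-SVP in the gas phase and a barrier is counted from the minimum at the reactant end of the path, unless something else is named. By bond order is meant the Wiberg bond order in the IAO basis, by charge the IAO charge. The path has a single stage.

Start with C2 itself: how far does it stand from C5, and how far from C1, close to the reactant end? The point at 2% of the stretch of the path in which the bonds change has an electronic energy at B3LYP-D3(BJ)/def2-SVP in the gas phase of 7.1 kcal/mol above the minimum at the reactant end of the path, with 2.27 Å for C2-C5 (bond order 0.06), 1.56 Å for C2-C1 (0.86).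

Now the saddle point. Where does the transition state lie? The transition state is reached at 51% of the stretch of the path in which the bonds change. And what do the bond orders of C2-C5 and C2-C1 say of that position? Early or late is judged here by the bond orders: on average the two forming and breaking bonds have come 49% of their way at the transition state (early under 40%, late over 60%), which makes it central; the place on the way, in per cent of the stretch, is a second measure. How high is the transition state? The calculation gives a barrier of 27.6 kcal/mol above the minimum at the reactant end of the path, in electronic energy at B3LYP-D3(BJ)/def2-SVP in the gas phase. Beside it stands a barrier of 30.3 kcal/mol above the minimum at the reactant end of the path, in electronic energy at ωB97M-V/def2-TZVP//B3LYP-D3(BJ)/def2-SVP in the gas phase.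

What are the distances from C2 to C5 and to C1 on the far side of the transition state? The point at 76% of the stretch of the path in which the bonds change has an electronic energy at B3LYP-D3(BJ)/def2-SVP in the gas phase of 13.3 kcal/mol above the minimum at the reactant end of the path, with 1.63 Å for C2-C5 (bond order 0.81), 2.15 Å for C2-C1 (0.10). The path goes on beyond the point at 76% of that stretch: the energy there is still 17.0 kcal/mol above the minimum at the product end of the path. The calculation arrives at a reaction energy of -3.7 kcal/mol between the minima at the two ends of the path, in electronic energy at B3LYP-D3(BJ)/def2-SVP in the gas phase.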